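How high is the barrier of this step, and what margin do I keep for a further step of its kind?

Let us take it patiently and read the groups off the drawing, `C[CH2:4][CH:8](N)[O:6][CH:5]=O>>N[CH:8]=[O:6].C[CH2:4][CH:5]=O`, where an amino group sits on C8. The steps classed with this one are steps that start from one molecule, taken from two public data sets and computed anew; they share one pattern of bonds with it: a carbon-carbon bond forms, a carbon-carbon bond breaks, a carbon-oxygen bond breaks and a carbon-oxygen single bond becomes a double bond. The class takes in which changing bonds share an atom and leaves out all else in a structure; in size the members go up to 10 non-hydrogen atoms.

The reactant, `C[CH2:4][CH:8](N)[O:6][CH:5]=O`, is a formate ester. Besides the amino group, C8 bears a hydrogen, and it is bonded to two further reacting atoms: C4, the methylene carbon of an ethyl group, and O6, the ester oxygen. O6 links C8 to C5, the formyl carbon, which bears a hydrogen and a double bond to its own oxygen. Now the changes. C4-C5 forms. C8-C4 breaks, and C5-O6 breaks. C8-O6 rises to a double bond. At the saddle point, C4, C5, O6 and C8 form a ring of four atoms. One molecule gives two: formamide, `N[CH:8]=[O:6]`, in which C8 now bears a double bond to O6, and propanal, `C[CH2:4][CH:5]=O`, in which C5 now bears the ethyl group through the new C4-C5 bond.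

In this class one molecule passes through the saddle point; level, geometries and harmonic frequencies: B3LYP-D3(BJ)/def2-SVP, gas phase; both barriers count from the minimum at the reactant end of the path. The zero-point energy is the vibrational energy left at absolute zero; the saddle point's share less the starting point's is added to the electronic barrier. This step's barrier: 71.6 kcal/mol in electronic energy, 68.7 kcal/mol with zero-point energy; the correction is -2.9 kcal/mol. Counted over 101 of the class's steps, the correction has a median of -3.2 kcal/mol; the middle four fifths reach from -4.4 kcal/mol to -2.2 kcal/mol; the step told here lies inside that range. An estimate for a further step of the class: its electronic barrier with 3.2 kcal/mol taken off, give or take 1.2 kcal/mol; at least four counted steps in five bear that out. Tried on this step: 71.6 kcal/mol with 3.2 kcal/mol taken off comes to 68.4 kcal/mol; the calculation gives 68.7 kcal/mol: 0.3 kcal/mol off, inside the margin.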